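Bonds to track in `c1ccc(C[NH2+:5][BH3-:4])cc1.C[N:3]=[CH2:6]>>c1ccc(C[NH:5][BH2:4])cc1.C[NH:3][CH3:6]`: H5-N3 and H4-C6 form, H5-N5 and B4-H4 break. C6-N3 drops to a single bond in the same step. On the left, N5 carries the benzyl group, H5, a further hydrogen and the boron B4, with a formal plus on N5 and a formal minus on B4. B4 holds H4 and two further hydrogens. The partner is a small imine: N3 bears a methyl group and C6 is its methylene end. H5 goes from N5 to N3, H4 goes from B4 to C6, and the formal charges are gone on the right, in `BNCc1ccccc1` and `CNC`.

As drawn, from left to right, this step is a transfer of two hydrogens from an amine borane to an imine.

Open questions for this one saddle point: how high is it, which kind of energy do I quote, and which zero do I count from?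

Convention for these notes: unless the sentence names something else, read every energy as electronic energy at ωB97M-V/def2-TZVP on geometries from B3LYP-D3(BJ)/def2-SVP in the gas phase and every barrier as measured from the separated molecules. The bare number comes out as a 14.0 kcal/mol barrier above the separated molecules, in electronic energy at ωB97M-V/def2-TZVP//B3LYP-D3(BJ)/def2-SVP in the gas phase.

Now the kinds of energy, one at a time, same zero. With zero-point energy in the count the saddle point carries a 12.7 kcal/mol barrier above the separated molecules, in electronic energy with zero-point energy at ωB97M-V/def2-TZVP//B3LYP-D3(BJ)/def2-SVP in the gas phase. Enthalpy comes next, with an 11.9 kcal/mol barrier above the separated molecules, in enthalpy at ωB97M-V/def2-TZVP//B3LYP-D3(BJ)/def2-SVP in the gas phase. Free energy is the next stop, and the plain harmonic treatment brings a 25.3 kcal/mol barrier above the separated molecules, in free energy (harmonic, 1 atm) at ωB97M-V/def2-TZVP//B3LYP-D3(BJ)/def2-SVP in the gas phase. Grimme's treatment of the low modes brings a 25.6 kcal/mol barrier above the separated molecules, in free energy (low modes after Grimme, 1 atm) at ωB97M-V/def2-TZVP//B3LYP-D3(BJ)/def2-SVP in the gas phase.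

The remaining choice is the standard state. The standard state of a free energy for dissolved species is the fixed reference concentration at which every species is counted, given in moles per litre in place of a pressure. With that reference, the harmonic treatment brings a 23.4 kcal/mol barrier above the separated molecules, in free energy (harmonic, 1 M) at ωB97M-V/def2-TZVP//B3LYP-D3(BJ)/def2-SVP in the gas phase. Grimme's low modes at the same reference carry a 23.7 kcal/mol barrier above the separated molecules, in free energy (low modes after Grimme, 1 M) at ωB97M-V/def2-TZVP//B3LYP-D3(BJ)/def2-SVP in the gas phase.

Next question: where does the count begin? The two partners can sit together as a complex at the reactant end of the path, and that minimum is a zero of its own. From that complex the step has a 24.5 kcal/mol barrier above the complex of the two partners, in electronic energy at ωB97M-V/def2-TZVP//B3LYP-D3(BJ)/def2-SVP in the gas phase. The same zero, in harmonic free energy at the concentration reference, carries a 24.2 kcal/mol barrier above the complex of the two partners, in free energy (harmonic, 1 M) at ωB97M-V/def2-TZVP//B3LYP-D3(BJ)/def2-SVP in the gas phase. Counted from the complex of the two partners the barrier in electronic energy at B3LYP-D3(BJ)/def2-SVP in the gas phase is 14.4 kcal/mol higher than counted from the separated molecules. One caution: in a basis of this size each partner borrows the other's basis functions once the two are close, which lowers the complex and the transition state by a few kcal/mol against the separated molecules (basis-set superposition).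

Final question: where does the step lead?

The step ends with a -22.4 kcal/mol reaction energy between the minima at the two ends of the path, in electronic energy at B3LYP-D3(BJ)/def2-SVP in the gas phase.

The step has a -23.2 kcal/mol reaction energy between the minima at the two ends of the path, in electronic energy at ωB97M-V/def2-TZVP//B3LYP-D3(BJ)/def2-SVP in the gas phase.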